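At the reactant end of the path, before any bond has started to change, there are two separate molecules, and each of them is a ketene. The reaction as drawn is `O=[C:6]=[CH:9]Cl.COC=[C:4]=[O:2]>>CO/C=[C:4]1\[C@H:9](Cl)[C:6](=O)[O:2]1`. As drawn, from left to right, this step is a [2+2] cycloaddition of two ketenes to a 4-alkylidene beta-lactone (the diketene type).

The chlorine-bearing ketene is `O=[C:6]=[CH:9]Cl`. Its chain of cumulated double bonds runs from an oxygen atom through C6 to C9. C6 is the central carbon of that chain and carries nothing besides its oxygen and C9. C9 is the end carbon, and it bears a chlorine atom and a hydrogen atom. The methoxy-bearing ketene is `COC=[C:4]=[O:2]`. Its chain has the same build, with O2 as the oxygen and C4 as the central carbon. C4 carries nothing besides O2 and the end carbon of this ketene, which has no label in the drawing. That end carbon bears a methoxy group and a hydrogen atom, so the methoxy group stands one atom away from C4.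

Two bonds form between the molecules. C9-C4 forms, joining the end carbon of the chlorine-bearing ketene to the central carbon of the methoxy-bearing ketene. C6-O2 forms, joining the central carbon of the chlorine-bearing ketene to the oxygen of the methoxy-bearing ketene. Two bonds already present change as well: C9-C6 drops to a single bond, and C4-O2 drops to a single bond.

The product as drawn is `CO/C=[C:4]1\[C@H:9](Cl)[C:6](=O)[O:2]1`, and it contains a four-membered ring. Going round that ring, one meets C4, C9, C6 and O2, and O2 closes back onto C4. C9 is now a ring carbon that still bears its chlorine and its hydrogen, and the drawing gives it a defined configuration. C6 remains a carbonyl carbon, with its original oxygen outside the ring. C4 stays doubly bonded to the methoxy-bearing carbon, so this double bond stands outside the ring, with its geometry defined in the drawing. O2 bears no further group and links C4 to C6.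

How far a bond has come means the share that it has made of its change in Wiberg bond order between the path's two ends; energies are electronic, at B3LYP-D3(BJ)/def2-SVP, in the gas phase, counted from the complex of the two partners. This step's barrier is 18.8 kcal/mol and its reaction energy -34.3 kcal/mol. At the saddle point C9-C4 measures 1.92 Å (bond order 0.44) and C6-O2 measures 2.32 Å (bond order 0.14). There the two forming bonds have come 29% of their way on the mean; in its class, 251 steps computed alike, the median is 33% and eight of ten lie between 26% and 44%: this step lies inside that span. Cut in two at their median reaction energy, -30.8 kcal/mol, these steps part so: the more downhill half has its saddle points at a median of 28%, the other half at 39%: in this class the bonds have come less far at the saddle points of the more downhill steps; this step is of the more downhill half. Three classes computed alike, in the order of their median reaction energies, each with that median and with the median of how far the bonds have come at its saddle points: 67 steps of the kind a diimide reduction of an alkyne: -89.5 kcal/mol, 15%; this step's own class, 251 steps: -30.8 kcal/mol, 33%; 409 steps of the kind a retro-hetero-Diels-Alder loss of carbon dioxide from a 3,6-dihydro-2-pyranone to a diene: -0.4 kcal/mol, 53%. Of every 100 steps of this step's class 97 have the bond in C9-C4's place further along at the saddle point, 0 the one in C6-O2's place, and in 3 the two are level or no call can be made; in this step C9-C4 is the further along. A next step of this step's class has 11 points to allow for around the class's median: eight of ten or more of its steps keep within that; less far the more downhill that next step is.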